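`O=[C:8]([CH:1]=[N+:7]=[N-:2])[CH2:6]COc1ccccc1>>[N:2]#[N:7].O=[C:8]=[CH:1][CH2:6]COc1ccccc1`

`O=[C:8]([CH:1]=[N+:7]=[N-:2])[CH2:6]CC1CCC1>>[N:2]#[N:7].O=[C:8]=[CH:1][CH2:6]CC1CCC1`

The two reactions drawn here belong to one class: read from left to right, each is a Wolff rearrangement.

The phenoxy member carries a phenoxy group at the end of its chain where the cyclobutyl member carries a cyclobutyl group, and that is the single change between the two structures. The phenoxy group is an oxygen atom joined to a benzene ring; the cyclobutyl group is a four-membered carbon ring joined through one of its ring carbons. Everything else is shared. Each reactant is a diazo ketone: the carbonyl carbon C8 is bonded to C6, a methylene carbon, and to C1, a carbon bearing one hydrogen; C1 is bonded to N7, and N7 to the terminal N2. In both reactions C6-C1 forms, C6-C8 breaks and C1-N7 breaks, and C8-C1 rises to a double bond and N2-N7 to a triple bond. The changed group is on none of these atoms: it stands on an unlabelled methylene carbon next to the reacting atom C6. The products of each reaction are dinitrogen, from N2 and N7, and a ketene, with C8 doubly bonded to its oxygen and to C1, and C1 bearing C6 and the chain with the changed group intact.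

A gap is called only where it is larger than 1.0 kcal/mol; the two barriers have the same kind of zero: the reactant at its lowest located minimum; the energies at both levels rest on the geometries optimised at B3LYP-D3(BJ)/def2-SVP; electronic energy and the gas phase apply to every barrier here.

At B3LYP-D3(BJ)/def2-SVP, the phenoxy member has a barrier of 44.9 kcal/mol and the cyclobutyl member one of 43.6 kcal/mol, a gap of 1.3 kcal/mol with the cyclobutyl member as the lower.

At B3LYP-D3(BJ)/def2-TZVP the calculation gives 38.7 kcal/mol for the phenoxy member and 37.7 kcal/mol for the cyclobutyl member: 1.0 kcal/mol apart, and so too close to call.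

With the change of level the phenoxy member's barrier moves by -6.2 kcal/mol and the cyclobutyl member's by -5.9 kcal/mol; the gap between the two, counted as the cyclobutyl member's barrier less the phenoxy member's, changes from -1.3 kcal/mol to -1.0 kcal/mol, by 0.3 kcal/mol.

With 135 pairs of 108 reactions of this class counted, a gap moves by 0.6 kcal/mol in the median where a barrier moves by 5.9 kcal/mol (sizes alone), and by 1.1 kcal/mol or less in eight pairs of ten; counted over the 64 pairs whose gap is called at B3LYP-D3(BJ)/def2-SVP: the same order at B3LYP-D3(BJ)/def2-TZVP in 52, the other order in none, too close to call in 12; this pair is among those counted.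

If a further pair of this class is in question, what the gap is at B3LYP-D3(BJ)/def2-SVP serves as the estimate at B3LYP-D3(BJ)/def2-TZVP, and eight of ten stay within 1.1 kcal/mol of that; a barrier by itself moves by 5.9 kcal/mol in the median, at least twice as far as a gap (0.6 kcal/mol); these numbers leave aside how near either level comes to the truth.

With 0.3 kcal/mol, the move of this pair's gap lies within the allowance of 1.1 kcal/mol; the pair's order, called at B3LYP-D3(BJ)/def2-SVP, comes too close to call at B3LYP-D3(BJ)/def2-TZVP.

How often such an estimate holds was counted on some computed cases of the class; for further cases it may hold less often.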